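For the step `N/[N:1]=[CH:9]\N[NH:3][CH:4]=O>>N[N:1]([CH:4]=O)[CH:9]1N[NH:3]1`, what changes between the labelled atoms, what is its barrier at two levels of calculation, and what does that say for a next step of its class? N3-C9 and C4-N1 have to be made and N3-C4 has to be broken, while C9-N1 drops to a single bond. The steps of its class are taken from two public data sets and computed anew: those in which the same pattern of bonds between the same elements forms, breaks and changes in order.

The reactant is an open chain of seven heavy atoms, with no ring and no formal charge. One end of the chain is a terminal amino group, bonded to N1. N1 carries no hydrogen and is joined to C9 by a double bond. C9 bears one hydrogen and an unlabelled nitrogen, which also carries one hydrogen. That unlabelled nitrogen is bonded to N3, so the chain continues through a nitrogen-nitrogen single bond. N3 bears one hydrogen and the formyl group at the other end of the chain. C4 is the formyl carbon, and its hydrogen and its double-bonded oxygen stay in place throughout.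

The formyl group therefore passes from N3 to N1, and N3 gains a bond to C9 in the same step. Every hydrogen stays on the atom that carries it in the reactant. At the saddle point the reacting atoms N1, C9, N3 and C4 form a ring of four atoms.

The product is neutral and has a new ring of three atoms: C9, N3 and the unlabelled nitrogen. N1 now bears the amino group, the formyl group and C9. C9 bears its hydrogen, N1 and both ring nitrogens, and N3 bears its hydrogen and its two ring neighbours.

Gas phase, electronic energies, barriers from the minimum at the reactant end of the path; the geometries come from B3LYP-D3(BJ)/def2-SVP. -0.5 kcal/mol: by so much this step's barrier moves from M06-2X/def2-TZVP, 73.4 kcal/mol, to ωB97M-V/def2-TZVP, 72.9 kcal/mol. Among the 101 steps of its class computed alike the median move is -0.8 kcal/mol; between -1.9 kcal/mol and +0.4 kcal/mol lie eight of ten: this step lies inside that span. In eight of ten or more of these steps the class's median, added to the barrier at M06-2X/def2-TZVP, gave the barrier at ωB97M-V/def2-TZVP to within 1.2 kcal/mol: on a next step of the class computed alike allow for that much. This step's own sum, 72.6 kcal/mol, misses its barrier at ωB97M-V/def2-TZVP by 0.3 kcal/mol: within the allowance; with nothing added the two barriers lie 0.5 kcal/mol apart; this step is itself among the 101 steps counted.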